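A: How high is the barrier in this step?

B: Take the drawing first, then the height. `[Pd+:2]<-1(<-[P:4](C)(C)CC[P:1]1(C)C)[CH2:6][CH2:5]c1cc2N(C=NS(c2s1)(=O)=O)CCCF>>[PdH+:2]<-1<-2(<-[P:1](C)(C)CC[P:4]2(C)C)<-[CH:5](c2sc3c(N(CCCF)C=NS3(=O)=O)c2)=[CH2:6]1` The step is a beta-hydride elimination at cationic palladium.

A: Where do the geometries and energies come from?

B: Both energies and geometries were taken from the neural network potential OrbMol v2.

A: And what sits on the metal?

B: The ligands of Pd2 at the start include bis(dimethylphosphino)ethane. C6 is bonded to Pd2, and C6-C5 leads to a fused pair of rings: a sulfur-bearing aromatic ring joined to a ring that holds the sulfonyl group, with a fluoropropyl chain on its ring nitrogen. The drawing leaves it out, but at the start H5 and C5 are already held by Pd2, an agostic contact.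

A: Which bonds change?

B: By the drawing, Pd2-H5 forms, and C5-H5 breaks; C5 joins Pd2 as part of the bound alkene.

A: What about the charge and the arrangement around the metal?

B: The complex holds a single positive charge overall, and the counterion was left out. At the start C6 stands across Pd2 from P4, at the end the former H5 from P1, and no rearranged form was calculated.

A: What did the forecaster make of all this beforehand?

B: The forecaster saw the structures, the kind of step and a remark on the starting form, and no number. It reasoned that much of the reorganisation was already done, leaving only a short slide of H5 from C5 to Pd2, and so it looked for a small barrier. It judged that the electron-rich diphosphine helped the cationic metal accept the hydride and back-donate to the new alkene. Against this it set the electron-poor fused ring on C5, which held the C5-H5 electrons more tightly and pushed the barrier up slightly, while a weaker agostic start offset part of that rise. It then saw H5 opposite P1 as an unfavourable pairing, and it thought the alkene opposite P4 gained from the ring and from back-donation yet donated only weakly to the cation. It therefore called the step mildly uphill, with a late saddle point lying near the product. There it pictured Pd2-H5 as almost a full hydride bond and C5-H5 as well stretched.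

A: And what did the calculation find?

B: OrbMol v2 approximates ωB97M-V/def2-TZVPD, and a small network taught at that level on similar steps corrected its electronic energies. The electronic energies include no zero-point energy, and a hydrogen moves in this step. The measure is gas-phase electronic energy, from the first minimum. The path passes through a saddle point 6.7 kcal/mol above the start. The path was traced from one initial conformer. For the barrier the forecast was 5.0 kcal/mol, 1.7 kcal/mol too low. The step ends 2.4 kcal/mol below its start. On the end minus the start the forecaster gave 3.0 kcal/mol, which is 5.4 kcal/mol too high.

A: How did the hydrogen travel?

B: Pd2-H5 is 1.60 Å at the transition state and 1.57 Å at the end. For Pd2-H5 in the transition structure the guess stood at 1.61 Å, 0.01 Å too long. At the start C5-H5 is 1.17 Å, at the transition state 1.68 Å. On C5-H5 at the transition state the forecaster named 1.52 Å, which is 0.16 Å too short.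

A: And the atoms around it?

B: Pd2-C5 is 2.34 Å at the start and 2.25 Å at the transition state. At the start Pd2-C6 is 2.03 Å, at the transition state 2.16 Å, at the end 2.34 Å. C6-C5 is 1.50 Å at the start, 1.41 Å in the transition structure and 1.36 Å at the end. Pd2-P1 is 2.32 Å at the saddle point, against 2.24 Å at the start and 2.38 Å at the end. Pd2-P4 runs from 2.35 Å through 2.29 Å at the saddle to 2.24 Å.

A: What of the rest of the cycle?

B: The remaining steps of the cycle were not calculated.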